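What can be read off the drawing before any energy is asked for? One molecule is `[CH2:1]=[O:7]`, a carbonyl carbon C1 that bears two hydrogens and is doubly bonded to O7. The other is `C[CH:9](C)[CH:3](C)N`. Its carbon C3 carries a methyl group, an amino group and the hydrogen H3. The neighbouring carbon C9 carries two methyl groups and the hydrogen H9. With labels, the whole step is `[O:7]=[CH2:1].C[CH:3](N)[CH:9](C)C>>[OH:7][CH3:1].C[C:3](N)=[C:9](C)C`.

Which bonds have to change? H9-C9 breaks and C1-H9 forms. H3-C3 breaks and O7-H3 forms. C3-C9 rises to a double bond, and C1-O7 drops to a single bond. The products are `[CH3:1][OH:7]` and `C[C:9](C)=[C:3](C)N`. At the saddle point the reacting atoms form a ring of six atoms: C1, H9, C9, C3, H3 and O7.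

A sceptic wants to know what a barrier for this step is worth as a number. Before that, what has to be fixed? The convention, stated once: barriers are counted from the separated molecules; unless something else is named they are given in electronic energy, in the gas phase, at B3LYP-D3(BJ)/def2-SVP. The saddle point and the minima on both sides were optimised at that level, and every other level is a single point on those structures.

How high is the climb at the geometry's own level? The optimised structures yield a barrier of 37.2 kcal/mol in electronic energy above the separated molecules at B3LYP-D3(BJ)/def2-SVP in the gas phase.

What is found once the dispersion term is left out? The answer is a barrier of 41.6 kcal/mol in electronic energy above the separated molecules at B3LYP/def2-SVP//B3LYP-D3(BJ)/def2-SVP in the gas phase. Next in the row of levels comes a barrier of 45.6 kcal/mol in electronic energy above the separated molecules at M06-2X/def2-TZVP//B3LYP-D3(BJ)/def2-SVP in the gas phase. For the fourth level the calculation has a barrier of 46.5 kcal/mol in electronic energy above the separated molecules at ωB97M-V/def2-TZVP//B3LYP-D3(BJ)/def2-SVP in the gas phase.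

And where do the products lie against the reactants? At the geometry's own level the calculation finds a reaction energy of 2.1 kcal/mol in electronic energy between the separate, relaxed molecules of the two sides at B3LYP-D3(BJ)/def2-SVP in the gas phase. The single points bring a reaction energy of 0.8 kcal/mol in electronic energy between the separate, relaxed molecules of the two sides at B3LYP/def2-SVP//B3LYP-D3(BJ)/def2-SVP in the gas phase. Then there is a reaction energy of 0.1 kcal/mol in electronic energy between the separate, relaxed molecules of the two sides at M06-2X/def2-TZVP//B3LYP-D3(BJ)/def2-SVP in the gas phase. The row closes with a reaction energy of 2.3 kcal/mol in electronic energy between the separate, relaxed molecules of the two sides at ωB97M-V/def2-TZVP//B3LYP-D3(BJ)/def2-SVP in the gas phase.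

Now the differences themselves, in the same order of levels. What does the dispersion term do to the barrier? Here, at B3LYP-D3(BJ)/def2-SVP, in electronic energy, the D3(BJ) dispersion term lowers the barrier, counted from the separated molecules, by 4.4 kcal/mol. What of the two levels with the other basis set? For the one, set against B3LYP-D3(BJ)/def2-SVP, M06-2X/def2-TZVP//B3LYP-D3(BJ)/def2-SVP raises the barrier, counted from the separated molecules, by 8.4 kcal/mol, both in electronic energy in the gas phase. For the other, set against B3LYP-D3(BJ)/def2-SVP, ωB97M-V/def2-TZVP//B3LYP-D3(BJ)/def2-SVP raises the barrier, counted from the separated molecules, by 9.4 kcal/mol, both in electronic energy in the gas phase.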